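In the reactant `CN1C[C:3]2(C)[O:1][N:9]2C1=O` three atoms, C3, O1 and N9, make up a three-membered ring. C3 carries a methyl group and a methylene group that leads on to a nitrogen bearing its own methyl group. N9 is bonded to a carbonyl carbon, and that carbon is bonded to the same methylated nitrogen, so a five-membered ring shares the C3-N9 edge with the small ring.

Which bonds must change to reach `CN1C[C:3](C)=[O+:1][N:9]=C1[O-]`? C3-N9 breaks. C3-O1 rises to a double bond, as does the bond from N9 to the carbonyl carbon, and the carbonyl C=O drops to a single bond. With the shared edge gone, the two fused rings become a single six-membered ring, drawn with a positive formal charge on O1 and a negative one on the former carbonyl oxygen.

What would one expect from these drawings alone? The forecaster reasoned that opening the small ring helps the step along, and it reasoned that separating charge with nothing around the molecule costs energy. The forecaster judged that the product would lie level with the reactant or somewhat above it. It reasoned that the breaking bond should stretch a long way before the new double bonds and the charges are in place, so the transition state should be late. The forecaster thought that the methyl group on C3 and the neighbours of the carbonyl carbon would give only limited help with the barrier. The forecaster argued that the electronic rearrangement would go along directly with the single bond cleavage, so the path should run in one stage.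

Two conventions come in ahead of the numbers. For the energies, barriers are counted from the minimum at the reactant end of the path; unless something else is named they are given in electronic energy, in the gas phase, at B3LYP-D3(BJ)/def2-SVP. For the bonding, bond orders are Wiberg bond orders in the IAO basis and charges are IAO charges.

How does the breaking bond stand on the upper part of the climb? The calculation gives a point where at 78% of the stretch of the path in which the bonds change the electronic energy at B3LYP-D3(BJ)/def2-SVP in the gas phase is 37.4 kcal/mol above the minimum at the reactant end of the path, with C3-N9 at 2.02 Å (bond order 0.48).

The next thing to look at is the same bond at the top of the path. There, at 109% of that stretch the energy is 39.8 kcal/mol, with C3-N9 at 2.21 Å (bond order 0.23).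

Where does the transition state lie? On its position, the blind forecast that the transition state would be late holds: judged by how far the bond changes have come, the transition state is late.

Does the bond change run through in a single sweep? On the shape of the path, the forecast that the path would run in one stage holds: along the path the bonds change in one stage.

How high is the climb? The calculation gives a barrier of 39.8 kcal/mol in electronic energy above the minimum at the reactant end of the path at B3LYP-D3(BJ)/def2-SVP in the gas phase. With the energy taken again on the same geometries, it gives a barrier of 43.3 kcal/mol in electronic energy above the minimum at the reactant end of the path at ωB97M-V/def2-TZVP//B3LYP-D3(BJ)/def2-SVP in the gas phase. On the height, the blind forecast of 31.0 kcal/mol for the barrier in electronic energy above the minimum at the reactant end of the path at B3LYP-D3(BJ)/def2-SVP in the gas phase came out 8.8 kcal/mol too low.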